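Look first at what sits around the reacting atoms in the drawing: `[C@H]1(C[C@H]2CCC[C@@H](C)[N:4]2CC1)NC(=O)c1c(ccc(c1)OC)O.[CH3:8][Br:9]>>COc1ccc(O)c(C(=O)N[C@H]2CC[N@+:4]3([CH3:8])[C@H](CCC[C@H]3C)C2)c1.[Br-:9]`. The substrate carries a bicyclic amine built from two six-membered rings. N4 is bonded to three carbons and carries no hydrogen, and a ring carbon next to N4 bears a methyl group. The amide group and its benzene ring, which has hydroxy and methoxy groups, hang on a ring carbon that is not next to N4. In the bromomethane, C8 carries three hydrogens and Br9. In the products, N4 bears four carbons and a positive charge, and Br9 stands alone as bromide. The new bond N4-C8 forms, and C8-Br9 breaks.

The change drawn is a substitution of halide by a tertiary amine.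

How high is the barrier of this step? How far does that number move with the kind of energy, and with the zero of the count?

For the first number, values are gas-phase electronic energy, measured from the isolated molecules, unless said otherwise. The source of both energies and geometries is a neural network potential, OrbMol v2. The computation finds a 25.3 kcal/mol barrier in electronic energy above the separated molecules. A single initial conformer lies behind the barrier.

Low modes are treated after Grimme: each vibration's entropy lies between that of a harmonic oscillator and that of a free rotor, closer to the rotor the softer the vibration, while zero-point energy and enthalpy stay harmonic. In free energy (Grimme's treatment of low modes, 298 K, 1 atm), the barrier counted from the separated molecules is 14.0 kcal/mol above its value in electronic energy. The free-energy figure for the step is a 39.3 kcal/mol barrier in free energy above the isolated molecules.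

That leaves the zero of the count. The second zero gives a 28.3 kcal/mol barrier in electronic energy above the complex of both partners. From the partners' complex the electronic barrier is 3.0 kcal/mol higher than from the separate molecules. In free energy, the same change of zero gives a 31.9 kcal/mol barrier in free energy above the partners' complex. The potential was trained to match ωB97M-V in def2-TZVPD.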